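Take the reaction `O=[C:6]=[CH:1]F.CCO[CH:4]=[CH2:5]>>CCO[C@H:4]1[C@H:1](F)[C:6](=O)[CH2:5]1` and start with what sits on the reacting atoms. In the ketene, C1 carries the fluorine and one hydrogen. Its neighbour C6 carries the oxygen, and C6 has just two neighbours, C1 and that oxygen, each joined to it by a double bond. In the other partner, C4 carries one hydrogen and the ethoxy group, attached through the ether oxygen. Its neighbour C5 is a methylene end, carrying two hydrogens.

Now, what do you find on the other side of the arrow? Look at the product `CCO[C@@H:4]1[CH2:5][C:6](=O)[C@H:1]1F`: a four-membered ring, a cyclobutanone. Walk round it and you meet C4, C1, C6, C5, and then C4 again. Which ends have joined? The fluorine carbon C1 has bonded to the ethoxy carbon C4, and the carbonyl carbon C6 has bonded to the methylene carbon C5. So C1-C4 forms and C6-C5 forms: two new bonds, each joining one partner to the other.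

What becomes of the double bonds? C1-C6 drops to a single bond, and C5-C4 drops to a single bond. The oxygen stays on C6 as a carbonyl group, so the other double bond at that carbon remains in the product. Does anything leave? No: every atom of both partners is in the product, so this is an addition. The fluorine and the ethoxy group now stand on neighbouring ring carbons, C1 and C4, and each of these two carbons is a stereocentre as drawn.

How high is the barrier of this step?

Each number in a solvent rests on single points at the gas-phase geometries, in electronic energy at B3LYP-D3(BJ)/def2-SVP, and is set against the gas phase; the barrier is counted from the complex of the two partners; up to 0.5 kcal/mol counts as about the same. The calculation finds a barrier of 6.6 kcal/mol in the gas phase. In the conductor-like model acetonitrile lowers the barrier by 4.9 kcal/mol and toluene lowers it by 2.5 kcal/mol. In SMD acetonitrile lowers the barrier by 5.6 kcal/mol and toluene lowers it by 2.9 kcal/mol. The two continuum models part most for acetonitrile: SMD gives a barrier 0.7 kcal/mol lower than the conductor-like model. The charges are IAO charges. The labelled atoms are, as drawn, C1 with its fluorine, the carbonyl carbon C6, C4 with its ethoxy group and the methylene carbon C5; at them C1-C4 and C6-C5 form, and C1-C6 and C5-C4 each drop to a single bond. At the transition state the labelled atoms bear about as much charge, signs aside, as at the reactant end of the path. In every 100 steps computed alike whose labelled atoms bear about as much charge, signs aside, at the transition state, acetonitrile in the conductor-like model lowers the barrier in 54, raises it in 13 and leaves it about the same in 33: this step belongs to the 54 with the lower barrier; in SMD acetonitrile lowers this step's barrier.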